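I start with the drawing. The diene is `[CH2:5]=[CH:1][C:4](=[CH2:7])Br`. A bromine sits on C4, next to the methylene end C7, and the other methylene end is C5. C1 carries hydrogen. The partner in the methylthio member is `CSC1=CC(=O)[CH:6]=[CH:3]C1=O`, a six-membered ring with two carbonyl groups. C6 and C3 each carry one hydrogen, and each is bonded to a carbonyl carbon. The whole step as drawn is `Br[C:4]([CH:1]=[CH2:5])=[CH2:7].CSC1=CC(=O)[CH:6]=[CH:3]C1=O>>CSC1=CC(=O)[C@H:6]2[CH2:5][CH:1]=[C:4](Br)[CH2:7][C@H:3]2C1=O`.

I commit to the bonds. C5-C6 forms and C7-C3 forms, and the reacting atoms close a ring of six atoms. C1-C4 rises to a double bond. C5-C1, C4-C7 and C6-C3 each drop to a single bond. All of this is one reaction step.

What differs from member to member? One group, on the other double bond of the quinone ring. The carbon that bears it is bonded to the carbonyl carbon next to C3, so the group sits on no reacting atom. The members are methylthio, fluoro, chloro and bromo. Three of them put a halogen on that ring carbon, and the methylthio member puts a sulfur there. The diene stays the same in all four.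

What might the group do from that distance? The forecaster reasoned that it would act through the electron demand of the whole quinone. It thought that the reaction would go faster the lower the acceptor orbital of the quinone lay. The forecaster expected that bromo and chloro would pull electron density from the ring and give the lowest barriers. It judged that bromo should lie just below chloro, with bromine the more polarizable and weaker pi donor. The forecaster thought that fluoro would withdraw strongly through the sigma bonds and also donate strongly, and that it should react a little more slowly than those two. It expected that the methylthio group would push electron density into the quinone and raise the acceptor orbital, and that its barrier would be clearly the highest.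

Now I need energies. For all of them, unless something else is named, barriers are counted from the separated molecules and given in electronic energy, in the gas phase, at ωB97M-V/def2-TZVP//B3LYP-D3(BJ)/def2-SVP.

The four barriers come next. The blind forecast that the barriers would rise in the order the bromo member, the chloro member, the fluoro member and the methylthio member stays open: the calculation does not settle it: in rising order of the barrier in electronic energy above the separated molecules at ωB97M-V/def2-TZVP//B3LYP-D3(BJ)/def2-SVP in the gas phase: the bromo member, 13.1 kcal/mol, and the chloro member, 13.1 kcal/mol, and the fluoro member, 13.1 kcal/mol, and the methylthio member, 13.1 kcal/mol, about the same. Across the four I note a range of 0.0 kcal/mol between the lowest and the highest value of the barrier in electronic energy above the separated molecules at ωB97M-V/def2-TZVP//B3LYP-D3(BJ)/def2-SVP in the gas phase in the series.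

I turn to the reaction energy. In rising order of the reaction energy in electronic energy between the separate, relaxed molecules of the two sides at ωB97M-V/def2-TZVP//B3LYP-D3(BJ)/def2-SVP in the gas phase: the bromo member, -46.0 kcal/mol, and the chloro member, -46.0 kcal/mol, and the methylthio member, -46.0 kcal/mol, and the fluoro member, -45.9 kcal/mol, about the same.

Then the transition state itself. Here bond orders are Wiberg bond orders in the IAO basis and charges are IAO charges, at B3LYP-D3(BJ)/def2-SVP. I take the methylthio member. On average the two forming bonds stand at 34% of their change in bond order at the transition state of the methylthio member, and C5-C6 and C7-C3 are about equally far along at the transition state of the methylthio member. The fluoro member goes the same way: on average the two forming bonds stand at 34% of their change in bond order at the transition state of the fluoro member, and C5-C6 and C7-C3 are about equally far along at the transition state of the fluoro member. For chloro, on average the two forming bonds stand at 34% of their change in bond order at the transition state of the chloro member, and C7-C3 and C5-C6 are about equally far along at the transition state of the chloro member. With bromo, on average the two forming bonds stand at 34% of their change in bond order at the transition state of the bromo member, and at the transition state of the bromo member, C7-C3 and C5-C6 are about equally far along.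

How evenly do the bonds change? I read a synchronicity of 0.95 at the transition state of the methylthio member and a synchronicity of 0.98 at the transition state of the fluoro member. Beside them stand a synchronicity of 0.99 at the transition state of the chloro member and a synchronicity of 0.97 at the transition state of the bromo member.

One last question: where on the path does the saddle point lie? The transition state is early in all four members.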